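`[N-:5]=[N+:3]=[O:8].CO[C:2]1=[CH:9]CCCC1`

Which bonds around O8, N5, C2 and C9 have to be made and broken in this reaction: `[N-:5]=[N+:3]=[O:8].CO[C:2]1=[CH:9]CCCC1>>CO[C@:2]12CCCC[C@H:9]1[N:5]=[N:3][O:8]2`?

The step drawn here, read from left to right, is a 1,3-dipolar cycloaddition of nitrous oxide to an alkene.

Two bonds have to be made. O8-C2 forms, joining the oxygen end of nitrous oxide to the ring carbon that carries the methoxy group, and N5-C9 forms, joining the nitrogen end to the other alkene carbon. Nothing is broken outright in the drawing: O8-N3 drops to a single bond, and C2-C9 drops to a single bond. N5-N3 is drawn as a double bond on both sides of the arrow.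

Let us take the two molecules in turn. Nitrous oxide, `[N-:5]=[N+:3]=[O:8]`, is a chain of three atoms, with N3 in the middle and O8 and N5 at the ends. N3 carries a formal positive charge, N5 a formal negative charge, and O8 is drawn neutral, with two double bonds meeting at N3. The partner, `CO[C:2]1=[CH:9]CCCC1`, is a six-membered carbon ring with one double bond, between C2 and C9. C2 bears the methoxy group and a ring methylene and has no hydrogen. C9 bears one hydrogen and a ring methylene. The ring holds four methylene groups in all, and none of them takes part in the bonds that change.

At the saddle point the reacting atoms C2, C9, N5, N3 and O8 form a ring of five atoms.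

The product, `CO[C@:2]12CCCC[C@H:9]1[N:5]=[N:3][O:8]2`, has a new five-membered ring, closed through O8 and N5 across C2 and C9 and sharing that carbon-carbon bond with the six-membered ring. C2 now bears O8 and the methoxy oxygen beside its two carbons, C9 bears N5, its hydrogen and two carbons, and the nitrogens carry no formal charge. Both C2 and C9 are drawn with a defined configuration.

In this class two molecules meet at the saddle point; level, geometries and harmonic frequencies: B3LYP-D3(BJ)/def2-SVP; ideal gases, 298.15 K, 1 atm each; barriers count from the separated molecules. A Gibbs free energy of activation adds to the electronic barrier the changes in zero-point energy, thermal enthalpy and, times minus the temperature, entropy. The barrier goes from 22.9 kcal/mol in electronic energy to 34.7 kcal/mol in free energy: by +11.8 kcal/mol. Two molecules become one unit at the saddle point, so free motion turns into vibration: the entropy term alone comes to +11.7 kcal/mol. 76 reactions counted for the class: a median correction of +12.0 kcal/mol, four in five between +11.7 kcal/mol and +12.3 kcal/mol; here it lies inside that range. A margin of 0.3 kcal/mol around the electronic barrier plus 12.0 kcal/mol took in at least four in five of these reactions: keep it for a further reaction. Here: 34.9 kcal/mol by the sum, 34.7 kcal/mol by the calculation: 0.2 kcal/mol apart, inside the margin.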